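Start with what sits around the reacting atoms in `c1ccc(/[CH:3]=[CH:5]\[O:6][CH2:9][CH:7]=[CH2:8])nc1`. C3 carries a pyridine ring, attached through the ring carbon next to nitrogen, and is joined by a double bond to C5. C5 bears the ether oxygen O6, and the pyridyl group and O6 stand on the same side of that double bond. O6 is linked to the methylene C9 of an allyl group, which runs on through C7 to the terminal methylene C8. To reach `c1ccc([C@@H:3]([CH2:8][CH:7]=[CH2:9])[CH:5]=[O:6])nc1`, C3-C8 forms and O6-C9 breaks. C5-O6 rises to a double bond, C3-C5 drops to a single bond, C9-C7 rises to a double bond and C7-C8 drops to a single bond. The reacting atoms form a ring of six at the transition state, in a boat shape. C3 ends up as a saturated stereocentre next to an aldehyde.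

The forecaster reasoned that trading the enol ether for a carbonyl group should pay well in energy. It expected the payoff to be trimmed, since the link between pyridine ring and alkene would be given up in the product. For the climb, the forecaster thought the ring on C3 could spread out whatever character builds there and so should ease the way. It also expected a boat to cost more than a chair would.

Before any energy, the convention: unless something else is named, an energy here is an electronic energy at ωB97M-V/def2-TZVP on geometries from B3LYP-D3(BJ)/def2-SVP in the gas phase, and a barrier is counted from the reactant at its lowest located minimum. For this saddle point the calculation gives a barrier of 35.0 kcal/mol in electronic energy above the reactant at its lowest located minimum at ωB97M-V/def2-TZVP//B3LYP-D3(BJ)/def2-SVP in the gas phase. On the height of the climb, the blind forecast of 32.0 kcal/mol for the barrier in electronic energy above the reactant at its lowest located minimum at ωB97M-V/def2-TZVP//B3LYP-D3(BJ)/def2-SVP in the gas phase was 3.0 kcal/mol too low. The other side of the step comes out as a reaction energy of -16.6 kcal/mol in electronic energy between the separate, relaxed molecules of the two sides at ωB97M-V/def2-TZVP//B3LYP-D3(BJ)/def2-SVP in the gas phase. The blind forecast of -14.0 kcal/mol for the reaction energy in electronic energy between the separate, relaxed molecules of the two sides at ωB97M-V/def2-TZVP//B3LYP-D3(BJ)/def2-SVP in the gas phase was 2.6 kcal/mol too high.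

The same saddle point can be quoted in other kinds of energy. Taking vibrations into account, going from electronic energy to electronic energy with zero-point energy at B3LYP-D3(BJ)/def2-SVP in the gas phase lowers the barrier, counted from the reactant at its lowest located minimum, by 1.5 kcal/mol. One step on, going from electronic energy to enthalpy at B3LYP-D3(BJ)/def2-SVP in the gas phase lowers the barrier, counted from the reactant at its lowest located minimum, by 1.9 kcal/mol. The free energy of activation is the gap in free energy between the transition state and the starting material, the quantity that enters a rate expression. In that kind the computed value is a barrier of 35.1 kcal/mol in free energy (harmonic, 1 atm) above the reactant at its lowest located minimum at ωB97M-V/def2-TZVP//B3LYP-D3(BJ)/def2-SVP in the gas phase. With the soft vibrations treated differently one gets a barrier of 34.4 kcal/mol in free energy (low modes after Grimme, 1 atm) above the reactant at its lowest located minimum at ωB97M-V/def2-TZVP//B3LYP-D3(BJ)/def2-SVP in the gas phase. Changing the standard state as well leaves a barrier of 34.4 kcal/mol in free energy (low modes after Grimme, 1 M) above the reactant at its lowest located minimum at ωB97M-V/def2-TZVP//B3LYP-D3(BJ)/def2-SVP in the gas phase.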